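I start with what the forecaster could see. It had the structures, the list of bonds that change, and the question. It had no number from any calculation.

The reaction is `[H]/N=[C:7](/C)[C:3](=C)[C:6](=O)[NH2:8]>>[H]/N=[C:7](/C)[NH2:8].C=[C:3]=[C:6]=O`. I read the reactant `[H]/N=[C:7](/C)[C:3](=C)[C:6](=O)[NH2:8]` atom by atom. C7 is the imine carbon and carries a methyl group. C3 is the alkene carbon next to it. C6 is the carbonyl carbon, bonded to C3. N8 is the amide nitrogen on C6. Two fragments come out: `[H]/N=C(/C)N` and `C=C=C=O`.

Now the bonds. C7-N8 forms. C3-C7 breaks. C6-N8 breaks. The four atoms C7, C3, C6 and N8 make a ring of four at the transition state. That much is plain from the drawing.

Next, the forecast. The forecaster reasoned that a four-centre transition state would have poor orbital overlap and should carry a high intrinsic barrier. It expected the cost of building the cumulene fragment to come on top. The forecaster mistakenly thought that the lone pair of the imine nitrogen would help a little through delocalization into the forming amidine; that pair lies outside the π system, and amidine resonance uses the lone pair of N8. It reasoned that N8 could act as a reasonable nucleophile toward C7, which is probably mistaken, since an amide nitrogen is a poor nucleophile. The forecaster judged that these supposed helps would not make up for breaking a carbon-carbon bond and an amide carbon-nitrogen bond at once. From this it guessed its barrier.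

On the geometry, the forecaster expected C3-C7 to be stretched past the midpoint of its rupture. It expected C7-N8 to be well inside a nonbonded contact and approaching a true single bond. The forecaster reasoned that the reaction should cost much energy, so that the saddle point would look like the products. It guessed a late transition state.

Now I turn to the calculation, geometry before anything else. For the starting point the calculation gives a C3-C7 distance of 1.50 Å at the reactant end of the path and a C6-N8 distance of 1.37 Å. At the saddle point it gives lengths of 1.63 Å for C7-N8 and 2.01 Å for C3-C7 and 1.58 Å for C6-N8 at the transition state. The new bond ends with a C7-N8 distance of 1.37 Å at the product end of the path. The saddle point has a single imaginary frequency of 505i cm-1. I ask which stretch carries that motion. In the calculation, C3-C7 makes up 61% of the stretching of the three forming and breaking bonds in the imaginary mode, and C7-N8 makes up 29% of the stretching of the three forming and breaking bonds in the imaginary mode.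

How far have the bonds changed? A convention must stand here: the bond orders are of Wiberg's kind, in the IAO basis and the charges are IAO charges, at B3LYP-D3(BJ)/def2-SVP. The calculation finds that C7-N8 stands at 60% of its change in bond order at the transition state, and C3-C7 stands at 57% of its change in bond order. For the amide bond, C6-N8 stands at 39% of its change in bond order. Over the whole set, the three forming and breaking bonds have made 52% of their change in bond order on average. The calculation also gives a synchronicity of 0.87 at the transition state, and the path has a single stage.

The charges come next. The calculation gives C3 with a charge of -0.09 e at the reactant end of the path and N8 with a charge of -0.48 e. At the saddle point it gives C3 with a charge of -0.22 e at the transition state and N8 with a charge of -0.33 e.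

Now the energy. The convention for it: barriers are counted from the minimum at the reactant end of the path; unless something else is named they are given in electronic energy, in the gas phase, at ωB97M-V/def2-TZVP//B3LYP-D3(BJ)/def2-SVP. The calculation gives a barrier of 86.3 kcal/mol in electronic energy above the minimum at the reactant end of the path at ωB97M-V/def2-TZVP//B3LYP-D3(BJ)/def2-SVP in the gas phase. It also gives a reaction energy of 49.0 kcal/mol in electronic energy between the minima at the two ends of the path at ωB97M-V/def2-TZVP//B3LYP-D3(BJ)/def2-SVP in the gas phase.

I go through the guesses one at a time. On the height of the climb: the blind forecast of 55.0 kcal/mol for the barrier in electronic energy above the minimum at the reactant end of the path at ωB97M-V/def2-TZVP//B3LYP-D3(BJ)/def2-SVP in the gas phase came out 31.3 kcal/mol too low. On the forming bond: the blind forecast of 1.85 Å for C7-N8 at the transition state came out 0.22 Å too long. On the breaking carbon-carbon bond: the forecast of 2.05 Å for C3-C7 came out 0.04 Å too long, which counts as a hit. On the place of the saddle point along the path: the blind forecast that the transition state would be late does not hold: this is a central transition state.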